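The dipole partner `CC/[CH:1]=[N+:3](/C)[O-:8]` carries an ethyl group and a hydrogen on C1, a methyl group on N3 and the formal negative charge on O8. In `O=[N+]([O-])[C:2]1=[CH:9]CCC1`, C2 bears the nitro group and C9 bears one hydrogen, and these two doubly bonded atoms belong to a five-membered carbon ring. The reaction as drawn is `CC/[CH:1]=[N+:3](/C)[O-:8].O=[N+]([O-])[C:2]1=[CH:9]CCC1>>CC[C@@H:1]1[N:3](C)[O:8][C@H:9]2CCC[C@@:2]12[N+](=O)[O-]`. As drawn, from left to right, this step is a 1,3-dipolar cycloaddition of a nitrone to an alkene. The ring that holds the reacting double bond sits under the dipole's middle atom, and the group on that ring's reacting carbon points away from that atom. Read from the drawing, C1-C2 and O8-C9 are new bonds, while C1-N3 and C2-C9 each drop to a single bond. N3 and O8 lose their formal charges. C2 ends up bonded to four non-hydrogen neighbours: C1, C9, the nitro nitrogen and a ring methylene carbon.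

The forecaster reasoned that the nitro group would make the alkene electron-poor and that the nitrone's filled orbital would donate into the alkene's empty orbital. The forecaster judged that the new quaternary centre at C2 and the trisubstituted alkene would push the barrier above that of a simple terminal nitroalkene. For the overall energy change, the forecaster reasoned that turning two pi bonds into two sigma bonds would release a great deal of energy. The forecaster argued that lost conjugation between the nitro group and the alkene would pay back part of that gain. It also reasoned that lost delocalisation in the nitrone and the cis-fused bicyclic skeleton would offset the gain. The forecaster concluded that the step should remain clearly exothermic.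

Energies are given in electronic energy at ωB97M-V/def2-TZVP//B3LYP-D3(BJ)/def2-SVP in the gas phase and a barrier is counted from the separated molecules, unless something else is named. The step has a 12.3 kcal/mol barrier at ωB97M-V/def2-TZVP//B3LYP-D3(BJ)/def2-SVP in the gas phase, in electronic energy, above the separated molecules. The blind forecast of 14.0 kcal/mol for the barrier in electronic energy above the separated molecules at ωB97M-V/def2-TZVP//B3LYP-D3(BJ)/def2-SVP in the gas phase came out 1.7 kcal/mol too high, which counts as a hit.

The separated molecules are one possible zero. A second starting point is the complex that the two partners form at the reactant end of the path. The climb from that minimum is a 20.4 kcal/mol barrier at ωB97M-V/def2-TZVP//B3LYP-D3(BJ)/def2-SVP in the gas phase, in electronic energy, above the complex of the two partners.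

The energy method can be varied as well, while the structures stay fixed. With the saddle point and the minima on both sides kept as optimised at B3LYP-D3(BJ)/def2-SVP, the barrier in electronic energy above the separated molecules in the gas phase comes to 6.3 kcal/mol at B3LYP-D3(BJ)/def2-SVP, 6.6 kcal/mol at B3LYP-D3(BJ)/6-31G(d), 7.3 kcal/mol at M06-2X/6-31G(d), 13.2 kcal/mol at M06-2X/def2-TZVP and 12.3 kcal/mol at ωB97M-V/def2-TZVP. Each of these values can be set against the one from the method that produced the geometries. First, going from B3LYP-D3(BJ)/def2-SVP to B3LYP-D3(BJ)/6-31G(d)//B3LYP-D3(BJ)/def2-SVP, in electronic energy in the gas phase, moves the barrier, counted from the separated molecules, by 0.3 kcal/mol: the two values count as about the same. Next, going from B3LYP-D3(BJ)/def2-SVP to M06-2X/6-31G(d)//B3LYP-D3(BJ)/def2-SVP, in electronic energy in the gas phase, moves the barrier, counted from the separated molecules, by 1.0 kcal/mol: the two values count as about the same. Finally, going from B3LYP-D3(BJ)/def2-SVP to M06-2X/def2-TZVP//B3LYP-D3(BJ)/def2-SVP, in electronic energy in the gas phase, raises the barrier, counted from the separated molecules, by 6.9 kcal/mol.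

Beyond the saddle point the path runs down to the product, the fused bicycle `CC[C@@H]1N(C)O[C@H]2CCC[C@]21[N+](=O)[O-]`. The path ends with a reaction energy of -23.0 kcal/mol at ωB97M-V/def2-TZVP//B3LYP-D3(BJ)/def2-SVP in the gas phase, in electronic energy, between the minima at the two ends of the path. The same path carries a reaction energy of -16.5 kcal/mol at B3LYP-D3(BJ)/def2-SVP in the gas phase, in electronic energy, between the minima at the two ends of the path. The reaction shows a reaction energy of -35.2 kcal/mol at ωB97M-V/def2-TZVP//B3LYP-D3(BJ)/def2-SVP in the gas phase, in electronic energy, between the separate, relaxed molecules of the two sides. The blind forecast of -27.0 kcal/mol for the reaction energy in electronic energy between the separate, relaxed molecules of the two sides at ωB97M-V/def2-TZVP//B3LYP-D3(BJ)/def2-SVP in the gas phase came out 8.2 kcal/mol too high.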